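`CCC/[N:3]=[C:7](\C)[CH:9]=[C:6](C)[CH3:5]>>CCC[NH:3]/[C:7](C)=[CH:9]\[C:6](C)=[CH2:5]`

`C[C:6]([CH3:5])=[CH:9]/[C:7](C)=[N:3]/c1ccccc1>>C[C:6](=[CH2:5])/[CH:9]=[C:7](/C)[NH:3]c1ccccc1`

Each of the two reactions drawn here, read from left to right, is a [1,5] sigmatropic shift of hydrogen from a methyl group, cis to the imine carbon and facing the lone pair of nitrogen, to the nitrogen of a 1-azadiene, giving a dienamine.

The same five-atom chain does the work in both members: N3, C7, C9, C6 and C5, with N3 double-bonded to C7 and C9 double-bonded to C6. C7 carries a methyl group, C9 carries one hydrogen, and C6 carries another methyl group besides C5, the methyl carbon that holds H5. In the propyl member and the phenyl member alike, the H5-N3 bond forms and the H5-C5 bond breaks. In the same step, C7-N3 drops to a single bond, C9-C7 rises to a double bond, C6-C9 drops to a single bond and C5-C6 rises to a double bond.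

One group is changed, and it is the group on N3. In the propyl member it is a straight three-carbon chain; in the phenyl member it is a benzene ring, joined through one of its carbons. Either way, the group is bonded directly to a reacting atom, the nitrogen that takes up H5. In each product, N3 has three single bonds, to the former H5, to C7 and to that group, and C5 is a methylene end.

Which barrier is the lower is said only for gaps over 1.0 kcal/mol; the geometries come from B3LYP-D3(BJ)/def2-SVP for both levels; both members' barriers are counted from the reactant at its lowest located minimum; the numbers compared are electronic energies in the gas phase.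

The propyl member's barrier stands at 24.2 kcal/mol and the phenyl member's at 25.2 kcal/mol at B3LYP/def2-SVP, a gap of 1.0 kcal/mol: too close to call.

At B3LYP-D3(BJ)/def2-SVP one finds a barrier of 23.6 kcal/mol for the propyl member and of 24.7 kcal/mol for the phenyl member, a gap of 1.1 kcal/mol with the propyl member as the lower.

The change from B3LYP/def2-SVP to B3LYP-D3(BJ)/def2-SVP moves the propyl member's barrier by -0.6 kcal/mol and the phenyl member's by -0.5 kcal/mol; taken as the phenyl member's barrier less the propyl member's, the gap is +1.0 kcal/mol at B3LYP/def2-SVP and +1.1 kcal/mol at B3LYP-D3(BJ)/def2-SVP, a move of 0.1 kcal/mol.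

Among 188 counted pairs that 146 reactions of the class form, barriers move by 0.6 kcal/mol in the median, gaps by 0.2 kcal/mol, each taken without its sign; in eight of ten pairs the gap moves by 0.4 kcal/mol at most; 112 of the pairs have a gap that is called at B3LYP/def2-SVP: at B3LYP-D3(BJ)/def2-SVP the order is kept in 102 of these, turned round in none and too close to call in 10; this pair is among those counted.

If a further pair of this class is in question, the gap at B3LYP-D3(BJ)/def2-SVP is estimated as the gap at B3LYP/def2-SVP, plus or minus 0.4 kcal/mol in eight cases of ten; the barriers themselves move at least twice as far: 0.6 kcal/mol in the median against 0.2 kcal/mol; these numbers are on the change of level alone, not on how true either level is.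

This pair's own move of the gap, 0.1 kcal/mol, lies within the 0.4 kcal/mol that covers eight cases of ten; and an order that cannot be called at B3LYP/def2-SVP is called at B3LYP-D3(BJ)/def2-SVP: the lower barrier is the propyl member's.

How often such an estimate holds was counted on some computed cases of the class; for further cases it may hold less often.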